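`C1CC1[N+:4](=[CH2:3])[O-:6].C/[CH:2]=[CH:8]/C=O`

Five reacting atoms make up the ring in which the bonds change: C3, N4, O6, C2 and C8. Two bonds form, C3-C8 and O6-C2. C3-N4 drops to a single bond, and so does C8-C2. I write the step out for the cyclopropyl member: `C1CC1[N+:4](=[CH2:3])[O-:6].C/[CH:2]=[CH:8]/C=O>>C[C@H:2]1[O:6][N:4](C2CC2)[CH2:3][C@@H:8]1C=O`. Now the allyl member: `C=CC[N+:4](=[CH2:3])[O-:6].C/[CH:2]=[CH:8]/C=O>>C=CC[N:4]1[CH2:3][C@H:8](C=O)[C@@H:2](C)[O:6]1`.

I have two reactions and one change. The group on N4 is cyclopropyl in `[CH2:3]=[N+:4]([O-:6])C1CC1` and allyl in `C=CC[N+:4](=[CH2:3])[O-:6]`. The partner `C/C=C/C=O` stays as it is. Where does the change sit? N4 is itself a ring atom, and it takes no new bond. Its two neighbours, C3 and O6, each take one. The varied group therefore stands next to both atoms that gain a bond from this side. The cyclopropyl group is attached through a carbon of its three-membered ring, the allyl group through a methylene carbon. Both groups come through the step intact.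

My questions are plain. What does the swap do to the barrier? How far has each new bond come at the transition state? What charges sit on the reacting carbons and on O6? Where does the step end?

I settle the terms for energies now. Barriers are counted from the separated molecules; unless something else is named they are given in electronic energy, in the gas phase, at ωB97M-V/def2-TZVP//B3LYP-D3(BJ)/def2-SVP. On to the barrier. Going from the cyclopropyl member to the allyl member lowers the barrier in electronic energy above the separated molecules at ωB97M-V/def2-TZVP//B3LYP-D3(BJ)/def2-SVP in the gas phase by 3.6 kcal/mol, from 12.6 kcal/mol to 9.0 kcal/mol.

Now I look at each transition state. For the cyclopropyl member the calculation has it exo, with the aldehyde carbonyl s-trans to the reacting C8-C2 double bond. For the allyl member it has it exo, with that carbonyl s-trans. I need one more convention here: by bond order is meant the Wiberg bond order in the IAO basis, by charge the IAO charge, at B3LYP-D3(BJ)/def2-SVP. C3 is a neighbour of N4, so I take C3-C8 now. Then I take O6-C2, with O6 the other neighbour of N4. After those bonds I check the charges on all four atoms that take a new bond. The two members are about the same in the share of its change in bond order that C3-C8 has made, the share of its change in bond order that O6-C2 has made, the charge on C3, the charge on O6, the charge on C8 and the charge on C2, all at the transition state.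

Next I go to the end of the step, with the new ring closed in each product. The reaction energy in electronic energy between the separate, relaxed molecules of the two sides at ωB97M-V/def2-TZVP//B3LYP-D3(BJ)/def2-SVP in the gas phase for the cyclopropyl member, -31.8 kcal/mol, and that for the allyl member, -32.3 kcal/mol, are about the same.

One last question: how far does the effect on the barrier hang on the method? The barrier in electronic energy above the separated molecules at B3LYP-D3(BJ)/def2-SVP in the gas phase for the cyclopropyl member, 8.8 kcal/mol, is higher than that for the allyl member, 4.7 kcal/mol.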